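Start with what sits on the reacting atoms. In `C=[CH:7][NH2:6]` the carbon C7 carries the amino nitrogen N6 and is the inner end of a vinyl group. In `N/[CH:1]=[CH:2]\O` the two carbons of the double bond each bear a heteroatom: an amino group on C1, a hydroxyl group on C2. The product `C=[CH:7][C@@H:1](N)[C@@H:2](O)[NH2:6]` has the vinyl group attached through C7 to C1, and N6 attached to C2. So C1-C7 forms, C2-N6 forms, and N6-C7 breaks, while C2-C1 drops to a single bond. No hydrogen changes place. The reacting atoms C1, C2, N6 and C7 form a ring of four atoms at the transition state.

From the structures alone, the forecaster reasoned that a single bond and a double bond trading partners in a four-centre arrangement should be costly. It thought that both partners are rich in electrons, so that the carbon-carbon bond would have to form against repulsion. The forecaster judged the amino group a poor leaving group, and it expected a barrier beyond thermal reach. The forecaster pictured N6 using its lone pair to lean toward C2 while still attached to C7, and it expected the release of C7 to be the closing event. The path should therefore run through one transition state in two stages, with bond making expected to come before bond breaking. The forecaster argued that the cost of giving up the carbon-nitrogen bond would peak late, so the transition state should lie beyond the midpoint.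

Now the computed path, from the reactant end. Two conventions come ahead of the numbers: what follows is electronic energy at B3LYP-D3(BJ)/def2-SVP in the gas phase wherever nothing else is named, with each barrier counted from the complex of the two partners, and the bond orders are of Wiberg's kind, in the IAO basis.

Look at the two new contacts and at the old carbon-nitrogen bond on the way up: 26% into the stretch of the path in which the bonds change, the electronic energy at B3LYP-D3(BJ)/def2-SVP in the gas phase stands at 44.6 kcal/mol above the complex of the two partners; C1-C7 is 2.05 Å long (bond order 0.28), C2-N6 is 2.36 Å long (0.07), N6-C7 is 1.46 Å long (1.00).

The next place to look is the top of the profile, with the same three bonds in view: 55% into that stretch the energy stands at 62.1 kcal/mol; C1-C7 is 1.65 Å long (bond order 0.79), C2-N6 is 1.95 Å long (0.48), N6-C7 is 1.54 Å long (0.84). The calculation puts the climb at a 62.1 kcal/mol barrier in electronic energy above the complex of the two partners at B3LYP-D3(BJ)/def2-SVP in the gas phase. A single-point energy on the same geometry gives a 63.6 kcal/mol barrier in electronic energy above the complex of the two partners at ωB97M-V/def2-TZVP//B3LYP-D3(BJ)/def2-SVP in the gas phase. On the height of the climb, the blind forecast of 55.0 kcal/mol for the barrier in electronic energy above the complex of the two partners at B3LYP-D3(BJ)/def2-SVP in the gas phase came out 7.1 kcal/mol too low.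

Where does this top lie relative to the bond changes? The blind forecast that the transition state would be late does not hold: judged by how far the bond changes have come, the transition state is central.

Do the bonds change one after the other? For the two new bonds, along the path C2-N6 lags behind C1-C7. The vinyl carbon's old and new partners can be set side by side as well: along the path N6-C7 lags behind C1-C7. That leaves the two bonds to nitrogen, where the blind forecast that C2-N6 would change before N6-C7 along the path has the numbers leaning its way: the bond orders at the transition state put C2-N6 ahead, though the lead is not large enough on every measure for a firm call.

As for the shape of the whole path, the forecast that the path would run in two stages does not hold: the path runs in one stage.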